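Both paths begin with the same kind of molecule: a four-membered carbon ring holding a ketone, one double bond and a fluorine, with a five-membered ring bearing two oxygens attached to it. The labelled drawing fixes the atoms: `O=[C:4]1[CH:6]=[C:3](C2OCCO2)[C@@H:7]1F`. Going round the ring one meets C4, C6, C3 and C7. C4 carries the carbonyl oxygen, C6 is double-bonded to C3, C3 bears the oxygen-containing substituent, and C7 bears hydrogen and fluorine.

What do the bonds do? The step as drawn is `O=[C:4]1[CH:6]=[C:3](C2OCCO2)[C@@H:7]1F>>O=[C:4]=[CH:6]/[C:3](C1OCCO1)=[CH:7]/F`. C4-C7 breaks and the ring opens. C4-C6 rises to a double bond, giving a ketene at that end of the chain. C3-C7 rises to a double bond, and C6-C3 drops to a single bond. The changes in the drawing are the same on both paths.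

Where, then, do the paths part? They part in the arrangement about the new C3-C7 double bond, the one that carries the fluorine. The Z-alkene path ends in `O=[C:4]=[CH:6]/[C:3](=[CH:7]/F)C1OCCO1`, and the E-alkene path ends in `O=[C:4]=[CH:6]/[C:3](=[CH:7]\F)C1OCCO1`. Their starting structures are drawn with opposite handedness at C7: `O=C1C=C(C2OCCO2)[C@@H]1F` for the Z-alkene path and `O=C1C=C(C2OCCO2)[C@H]1F` for the E-alkene path. These are mirror images, and either enantiomer can take either path. Each path therefore goes by the name of its alkene and not by a bond of its own. Three questions stand open. How far along each path does the transition state lie? How high is each barrier? And what do the two transition states show when they are set side by side?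

Take the position of the transition states. One convention is needed for any talk of progress in a bond: bond orders are Wiberg bond orders in the IAO basis, at B3LYP-D3(BJ)/def2-SVP. Placed along the reaction path, the transition state is central in both paths.

Next come the heights, and with them the convention for every energy in this account: what follows is electronic energy at ωB97M-V/def2-TZVP on geometries from B3LYP-D3(BJ)/def2-SVP in the gas phase, with each barrier counted from the reactant at its lowest located minimum, wherever nothing else is named. Both barriers start from the reactant of their own path, and the calculation brings the two into one comparison: going from the Z-alkene path to the E-alkene path raises the barrier in electronic energy above the reactant at its lowest located minimum at ωB97M-V/def2-TZVP//B3LYP-D3(BJ)/def2-SVP in the gas phase by 10.7 kcal/mol, from 26.3 kcal/mol to 37.0 kcal/mol. On these two barriers, the Z-alkene path is favoured over the E-alkene path, of the paths computed.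

What do the transition states show at the breaking bond? The bond to watch is C4-C7, the one bond that the drawing marks as lost. In the optimised saddle points, the two paths are about the same in the C4-C7 distance and the share of its change in bond order that C4-C7 has made, all at the transition state.

The products are the next question. Each holds the ketene end, the fluorine-bearing double bond and the intact five-membered ring, and the two differ only in the arrangement about that double bond. How do they stand in energy against the reactant? In the calculation, the reaction energy in electronic energy between the reactant and the product, each at its lowest located minimum at ωB97M-V/def2-TZVP//B3LYP-D3(BJ)/def2-SVP in the gas phase on the E-alkene path, -6.0 kcal/mol, is lower than that on the Z-alkene path, -3.6 kcal/mol.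

One more comparison remains, this time of the barriers on the geometries' own terms, for the reader to set beside the gap above. Taken at the level of the geometry optimisations, the barrier in electronic energy above the reactant at its lowest located minimum at B3LYP-D3(BJ)/def2-SVP in the gas phase on the Z-alkene path, 23.5 kcal/mol, is lower than that on the E-alkene path, 34.4 kcal/mol.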